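Look first at what sits where on the two partners. `[CH2:8]=[N+:6]=[N-:1]` has a methylene carbon, C8, at one end, the central nitrogen N6 in the middle and the terminal nitrogen N1 at the other end. `COC(=O)[C:5](SC)=[CH2:9]` has its carbon-carbon double bond between C5 and C9. C5 carries both the ester group and the methylthio group, while C9 is a bare methylene end with only hydrogens on it.

Each end of the dipole has to find one end of the double bond, and there are two ways to pair them. On the substituted carbon at nitrogen path, C8-C9 and N1-C5 form, giving `COC(=O)[C@@:5]1(SC)[CH2:9][CH2:8][N:6]=[N:1]1`, where C5 stands next to ring nitrogen N1. On the substituted carbon at carbon path, C8-C5 and N1-C9 form, giving `COC(=O)[C:5]1(SC)[CH2:8][N:6]=[N:1][CH2:9]1`, where C5 lies between C8 and C9. On both paths the reacting atoms form a ring of five atoms, and the bond between C5 and C9 drops to a single bond, as does the bond between C8 and N6.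

The forecaster pictured the dipole as a nucleophile with its largest filled-orbital lobe on C8. It reasoned that the ester group would leave the largest empty-orbital lobe of the alkene on C9. In the forecaster's view the methylthio group would not move that lobe. The forecaster reasoned that the best orbital match would pair C8 with C9 and let N1 close onto C5. It thought that the small terminal nitrogen would meet C5 and its two groups more comfortably than C8 would. The forecaster expected that the substituted carbon at nitrogen path would have the clearly lower barrier, and it guessed a figure for the gap.

Energies are given in electronic energy at ωB97M-V/def2-TZVP//B3LYP-D3(BJ)/def2-SVP in the gas phase, unless something else is named, and a barrier is counted from the separated molecules. The blind forecast that the substituted carbon at nitrogen path would have the lower barrier holds: the barrier in electronic energy above the separated molecules at ωB97M-V/def2-TZVP//B3LYP-D3(BJ)/def2-SVP in the gas phase on the substituted carbon at nitrogen path, 8.3 kcal/mol, is lower than that on the substituted carbon at carbon path, 12.0 kcal/mol. On the size of the difference, the blind forecast of 3.5 kcal/mol for the gap by which the substituted carbon at nitrogen path would lie below the other, both barriers taken in electronic energy above the separated molecules at ωB97M-V/def2-TZVP//B3LYP-D3(BJ)/def2-SVP in the gas phase, came out 0.2 kcal/mol too small, which counts as a hit.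

Now to the saddle points themselves. The one on the substituted carbon at nitrogen path has lengths of 2.11 Å for C8-C9 and 2.59 Å for N1-C5 at the transition state of the substituted carbon at nitrogen path. Its counterpart has lengths of 2.27 Å for C8-C5 and 2.12 Å for N1-C9 at the transition state of the substituted carbon at carbon path.

Distances alone leave open how far each new bond has come. The bond orders are of Wiberg's kind, in the IAO basis, at B3LYP-D3(BJ)/def2-SVP. The mean share of their change in bond order that the two forming bonds have made at the transition state of the substituted carbon at carbon path, 36%, is larger than that at the transition state of the substituted carbon at nitrogen path, 30%. The transition state is early in both paths.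

The balance between the two new bonds is the next question. The synchronicity at the transition state of the substituted carbon at carbon path, 0.92, is larger than that at the transition state of the substituted carbon at nitrogen path, 0.62. At the transition state of the substituted carbon at nitrogen path, N1-C5 is less advanced than C8-C9.

Setting the two saddle points against the common zero, the substituted carbon at nitrogen path is favoured over the substituted carbon at carbon path, of the paths computed. The barrier in electronic energy above the separated molecules at ωB97M-V/def2-TZVP//B3LYP-D3(BJ)/def2-SVP in the gas phase of the substituted carbon at carbon path lies 3.7 kcal/mol above that of the substituted carbon at nitrogen path.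

What about the two ring products? The reaction energy in electronic energy between the separate, relaxed molecules of the two sides at ωB97M-V/def2-TZVP//B3LYP-D3(BJ)/def2-SVP in the gas phase on the substituted carbon at nitrogen path, -37.8 kcal/mol, and that on the substituted carbon at carbon path, -37.6 kcal/mol, are about the same.

One more check on the barriers uses the method that produced the geometries. The barrier in electronic energy above the separated molecules at B3LYP-D3(BJ)/def2-SVP in the gas phase on the substituted carbon at carbon path, 9.2 kcal/mol, is higher than that on the substituted carbon at nitrogen path, 4.4 kcal/mol.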